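In the labelled ether `Clc1ccccc1/[CH:7]=[CH:5]\[O:2][CH2:9][CH:8]=[CH2:3]`, C7 carries one hydrogen and a benzene ring with a chlorine on the ring carbon next to the point of attachment. C7 is double-bonded to C5, and C5 carries one hydrogen and O2. Across this double bond the aryl ring and O2 stand cis. On its other side O2 is bonded to the methylene carbon C9, which leads through C8 to the terminal methylene carbon C3 of an allyl group. The allyl part bears no substituent. Read along the chain, C7, C5, O2, C9, C8 and C3 make up a run of six atoms whose two ends, C7 and C3, can meet.

This is a Claisen rearrangement, and it runs `Clc1ccccc1/[CH:7]=[CH:5]\[O:2][CH2:9][CH:8]=[CH2:3]>>Clc1ccccc1[C@@H:7]([CH2:3][CH:8]=[CH2:9])[CH:5]=[O:2]`. C7-C3 forms and O2-C9 breaks in the same step. C5-O2 rises to a double bond and C9-C8 rises to a double bond, while C7-C5 drops to a single bond and C8-C3 drops to a single bond. The two rival paths make and break exactly these bonds, through a transition state whose reacting atoms form a ring of six atoms. They go by the shape of that ring: one is the boat path and the other the chair path. The boat path ends at `[CH2:9]=[CH:8][CH2:3][C@@H:7]([CH:5]=[O:2])c1ccccc1Cl` and the chair path at `[CH2:9]=[CH:8][CH2:3][C@H:7]([CH:5]=[O:2])c1ccccc1Cl`. These two products are mirror images, but the configuration drawn at C7 is arbitrary: the ether is achiral, and each path gives both enantiomers.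

From the structures alone, the chair would be the normal shape for a six-atom array of this kind. The forecaster reasoned that the boat would lay the partial double bonds C7 to C5 and C8 to C3 eclipsed above one another, and that the chair would stagger these fragments. The cis double bond should force the aryl ring on C7 inward toward C9 in the chair. The forecaster argued that this pseudo-axial ring would cut into the normal advantage of the chair. The ortho chlorine was thought to add a little more to that penalty. The forecaster judged that the chair path would still have the lower barrier, by a reduced margin.

Barriers are counted from the reactant at its lowest located minimum; unless something else is named they are given in electronic energy, in the gas phase, at ωB97M-V/def2-TZVP//B3LYP-D3(BJ)/def2-SVP. The blind forecast that the chair path would have the lower barrier holds: the barrier in electronic energy above the reactant at its lowest located minimum at ωB97M-V/def2-TZVP//B3LYP-D3(BJ)/def2-SVP in the gas phase on the chair path, 29.9 kcal/mol, is lower than that on the boat path, 34.2 kcal/mol. On the size of the separation, the blind forecast of 2.0 kcal/mol for the gap by which the chair path would lie below the other, both barriers taken in electronic energy above the reactant at its lowest located minimum at ωB97M-V/def2-TZVP//B3LYP-D3(BJ)/def2-SVP in the gas phase, came out 2.3 kcal/mol too small. In the calculation, the barrier in electronic energy above the reactant at its lowest located minimum at ωB97M-V/def2-TZVP//B3LYP-D3(BJ)/def2-SVP in the gas phase of the boat path lies 4.3 kcal/mol above that of the chair path. The chair path is favoured over the boat path, of the paths computed.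

The two saddle points can now be set side by side. Bond orders are Wiberg bond orders in the IAO basis and charges are IAO charges, at B3LYP-D3(BJ)/def2-SVP. The transition state is central in both paths. The boat path shows a synchronicity of 0.55 at the boat transition state, and the chair path shows a synchronicity of 0.60 at the chair transition state. On the boat side, at the boat transition state, C7-C3 is less advanced than O2-C9. For the chair, O2-C9 is further along than C7-C3 at the chair transition state. The two paths are about the same in the mean share of their change in bond order that the two forming and breaking bonds have made, the charge on C7, the charge on O2, the charge on C9 and the charge on C3, all at the transition state. For the two products, the reaction energy in electronic energy between the separate, relaxed molecules of the two sides at ωB97M-V/def2-TZVP//B3LYP-D3(BJ)/def2-SVP in the gas phase on the chair path, -16.9 kcal/mol, and that on the boat path, -17.2 kcal/mol, are about the same. The small gap between these enantiomers can only come from the conformers computed. A second pair of barriers comes from the method used for the geometries: the barrier in electronic energy above the reactant at its lowest located minimum at B3LYP-D3(BJ)/def2-SVP in the gas phase on the chair path, 23.8 kcal/mol, is lower than that on the boat path, 27.3 kcal/mol.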